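`C[C:9]1=[C:8](Br)[C@H:5]2[O:2][C:6](=O)[C@:4]1(F)[CH:3]=[CH:11]2>>O=[C:6]=[O:2].C[c:9]1[c:4](F)[cH:3][cH:11][cH:5][c:8]1Br`

`CO[C:8]1=[C:9](C)[C@@:4]2(F)[C:6](=O)[O:2][C@@H:5]1[CH:11]=[CH:3]2>>O=[C:6]=[O:2].CO[c:8]1[cH:5][cH:11][cH:3][c:4](F)[c:9]1C`

The pair shown is made of two reactions of a single class: from left to right as drawn, a retro-Diels-Alder loss of carbon dioxide from the bicyclic adduct of a 2-pyrone and an alkyne each time.

The two reactions differ in one group: C8 bears a bromine atom in the bromo member and a methoxy group in the methoxy member. Each left-hand side is one bicyclic molecule, a six-membered carbon ring of C3, C4, C9, C8, C5 and C11 spanned from C4 to C5 by a bridge of C6 and O2, with a carbonyl oxygen on C6. Each right-hand side is two molecules: carbon dioxide, which holds C6 and O2, and a benzene ring built from those six ring carbons. C4-C6 and C5-O2 break, and no bond joins atoms on the right-hand side that are unbonded on the left-hand side. O2-C6 rises to a double bond. C3-C11 and C9-C8 are drawn double on the left-hand side, C4-C3, C4-C9, C11-C5 and C5-C8 single, and on the right-hand side each of them is a bond of the benzene ring. The changed group is bonded to C8 on both sides. C8 is on neither broken bond: it is next to C5, an end of the broken C5-O2 bond, and two bonds from C4, an end of the broken C4-C6 bond.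

Right-hand side less left-hand side, taken between the separate, relaxed molecules of the two sides: that is either member's reaction energy; a difference of 1.0 kcal/mol or less is too close to call; above that, the lower reaction energy is the more negative or less positive one; the same structures, those optimised in the gas phase, are used in both media; the level B3LYP-D3(BJ)/def2-SVP and electronic energy are common to the four reaction energies. In the gas phase, -50.0 kcal/mol is computed as the reaction energy of the bromo member, -53.8 kcal/mol as that of the methoxy member; the difference comes to 3.8 kcal/mol, and the lower value belongs to the methoxy member. For the reaction energy in a conductor-like polarizable continuum model of acetonitrile the calculation returns -46.8 kcal/mol for the bromo member and -50.4 kcal/mol for the methoxy member; the difference comes to 3.6 kcal/mol, and the lower value belongs to the methoxy member. On paper, the methoxy member's reaction forwards and the bromo member's backwards add up to an exchange, whose energy is the methoxy member's reaction energy less the bromo member's. On going from the gas phase to the conductor-like model of acetonitrile the reaction energy of the bromo member shifts by +3.2 kcal/mol, the one of the methoxy member by +3.4 kcal/mol: the difference goes from -3.8 kcal/mol to -3.6 kcal/mol, a change of 0.2 kcal/mol. The count for this class covers 326 pairs built from 245 reactions: a reaction energy shifts by 3.1 kcal/mol in the median, a difference by 0.3 kcal/mol (sizes only); eight in ten differences change by 0.5 kcal/mol at most; ranking is possible in the gas phase for 247 pairs: in the conductor-like model of acetonitrile the ranking comes out the same in 234, opposite in none, too close to call in 13; this pair was itself counted. If a further pair from the class is to be judged, estimate the difference in the conductor-like model of acetonitrile by the one in the gas phase; eight times out of ten the two lie within 0.5 kcal/mol; the ranking is kept in 234 of 247 ranked pairs; single reaction energies are shifted at least twice as much, 3.1 kcal/mol against 0.3 kcal/mol in the median; the counts compare one setting with the other and give no verdict on the continuum model. For this pair the rule is off by 0.2 kcal/mol, a miss within the 0.5 kcal/mol that covers eight pairs in ten; the ranking is the same both times: the methoxy member lies lower in the gas phase and in the conductor-like model of acetonitrile.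

How often such an estimate holds was counted on some computed cases of the class; for further cases it may hold less often.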